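`CO/[CH:4]=[CH:2]\[O:6][CH2:3]/[CH:9]=[CH:5]/C` is the reactant as drawn: an open chain in which an ether oxygen joins a crotyl group to a vinyl group that carries a methoxy group on its outer carbon. The product, `CO[C@@H:4]([C@@H:5](C)[CH:9]=[CH2:3])[CH:2]=[O:6]`, is an aldehyde with a methoxy group, a methyl group and a terminal vinyl group. One bond forms, C4-C5, and one bond breaks, O6-C3.

In the transition state the reacting atoms make up a ring of six atoms, in a chair shape.

In e, and in the order reactant end of the path, transition state, product end, the labelled atoms bear these IAO charges, at B3LYP-D3(BJ)/def2-SVP: C4 0.01, 0.03, 0.05; C2 -0.04, 0.07, 0.25; O6 -0.36, -0.44, -0.37; C3 -0.03, -0.16, -0.29; C9 -0.16, -0.17, -0.13; C5 -0.11, -0.07, -0.10.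

C3 is the methylene carbon between the ether oxygen O6 and the alkene carbon C9, and in the product it is the end of the vinyl group. By the computed charges, among the labelled atoms C3 has become more negative by 0.13 e on the way to the transition state, more than any other.

C2 is the alkene carbon bonded to O6, and in the product it is the carbon of the aldehyde group. For this atom, on the way to the transition state C2 has become more positive by 0.11 e: the largest such shift among the labelled atoms.

The Wiberg bond orders (IAO basis, at B3LYP-D3(BJ)/def2-SVP) of the bonds that change, again at the reactant end of the path, the transition state and the product end: C4-C5 0.00, 0.24, 0.94; O6-C3 0.93, 0.36, 0.00; C2-O6 1.02, 1.42, 1.93; C3-C9 1.02, 1.45, 1.97; C4-C2 1.77, 1.41, 0.97; C9-C5 1.91, 1.48, 1.01.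

O6-C3 is the single bond from the ether oxygen to the methylene group, and C4-C5 joins the carbon that bears the methoxy group to the carbon that bears the methyl group. In the calculation, among the bonds that form or break the one furthest along at the transition state is O6-C3, which breaks, at 62% of its change in bond order; the one least far along is C4-C5, which forms, at 26%.

Over the bonds that form or break (C4-C5 and O6-C3), and not over those that only change their order, the synchronicity at the transition state comes to 0.59; at 1 all of them would have gone through the same share of their change in bond order.

Added up over the changing bonds that end at one atom, the Wiberg orders at the reactant end of the path, at the transition state and at the product end come to: C3 (O6-C3 and C3-C9): 1.95, 1.81, 1.97, lowest at the transition state; C2 (C2-O6 and C4-C2): 2.79, 2.83, 2.90, at the transition state neither lowest nor highest by as much as 0.10.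

For this step, which turns the allyl vinyl ether chain into the aldehyde, the calculation gives a 29.5 kcal/mol barrier in electronic energy above the reactant at its lowest located minimum at ωB97M-V/def2-TZVP//B3LYP-D3(BJ)/def2-SVP in the gas phase.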